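Here is my step: `COc1cccc([C:5]2=[CH:4][C:7](=O)[C@H:9]2OC)c1>>COc1cccc(/[C:5]([CH:4]=[C:7]=O)=[CH:9]\OC)c1`. One bond has to break, and that is C7-C9. No bond forms between atoms that were apart. C4-C5 drops to a single bond. C7-C4 rises to a double bond. C5-C9 rises to a double bond. I check what each carbon carries. C7 keeps its oxygen, C9 keeps its methoxy group, and C5 keeps the aryl ring with its own methoxy group. The four-membered carbon ring of the reactant is gone in the product, and an open chain stands in its place. The step drawn here, read from left to right, is an electrocyclic ring opening of a cyclobutenone to a vinylketene.

Now I fix the structures. The saddle point and the minima on both sides were optimised at B3LYP-D3(BJ)/def2-SVP. Every other level I use is a single point on those geometries. Two questions stand open. How high is the barrier at each level? What does each level give for the reaction energy?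

I need one convention now: what follows is electronic energy at B3LYP-D3(BJ)/def2-SVP in the gas phase wherever nothing else is named, with each barrier counted from the reactant at its lowest located minimum. I start with the level of the geometries, where the calculation finds a 22.7 kcal/mol barrier in electronic energy above the reactant at its lowest located minimum at B3LYP-D3(BJ)/def2-SVP in the gas phase. I take the next single point on the same structures, and it returns a 27.7 kcal/mol barrier in electronic energy above the reactant at its lowest located minimum at ωB97X-D/def2-SVP//B3LYP-D3(BJ)/def2-SVP in the gas phase. The remaining single point brings me to a 26.2 kcal/mol barrier in electronic energy above the reactant at its lowest located minimum at ωB97X-D/def2-TZVP//B3LYP-D3(BJ)/def2-SVP in the gas phase.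

Now I turn to the two ends of the step. The level of the geometries assigns it a reaction energy of 0.3 kcal/mol in electronic energy between the separate, relaxed molecules of the two sides at B3LYP-D3(BJ)/def2-SVP in the gas phase. I move on to the next single point and write down a reaction energy of 4.4 kcal/mol in electronic energy between the separate, relaxed molecules of the two sides at ωB97X-D/def2-SVP//B3LYP-D3(BJ)/def2-SVP in the gas phase. The remaining one leaves me with a reaction energy of 2.9 kcal/mol in electronic energy between the separate, relaxed molecules of the two sides at ωB97X-D/def2-TZVP//B3LYP-D3(BJ)/def2-SVP in the gas phase.

Next I set each single point beside the level of the geometries, in the same sequence. In electronic energy in the gas phase, the change from B3LYP-D3(BJ)/def2-SVP to ωB97X-D/def2-SVP//B3LYP-D3(BJ)/def2-SVP raises the barrier, counted from the reactant at its lowest located minimum, by 5.0 kcal/mol. That leaves one more pair to write down. In electronic energy in the gas phase, the change from B3LYP-D3(BJ)/def2-SVP to ωB97X-D/def2-TZVP//B3LYP-D3(BJ)/def2-SVP raises the barrier, counted from the reactant at its lowest located minimum, by 3.5 kcal/mol.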